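Let us begin with what the forecaster could not see: any number from the calculation, any energy, any length. What it could see was the drawn reaction, the bonds that change, the level and the medium, and we put that same drawing on the board: `CO[C:3](=O)[CH-:5]S(C)(=O)=O.N#C/[CH:1]=[CH:2]/C#N>>CO[C:3](=O)[C@@H:5](S(C)(=O)=O)[C@@H:1](C#N)[CH:2]=C=[N-]`.

As drawn, from left to right, this step is a conjugate addition to an unsaturated nitrile.

Partner A is `CO[C:3](=O)[CH-:5]S(C)(=O)=O`, which bears C3 and C5, and partner B is `N#C/[CH:1]=[CH:2]/C#N`, which bears C1 and C2.

Let us read the drawing slowly. C5 carries the formal negative charge and is bonded to C3, the carbonyl carbon of the ester group, and to the sulfur of the methylsulfonyl group. C1 and C2 are the alkene carbons, and each bears a cyano group. The one new bond is C5-C1, and C1-C2 drops to a single bond. On the product side the negative charge stands on the nitrogen of the cyano group on C2, a unit drawn with two cumulated double bonds.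

Now we walk the forecaster's route from these structures. The forecaster reasoned that the ester group and the methylsulfonyl group would both delocalize the charge on C5. It reasoned that this should make C5 a soft and rather weak nucleophile. Such a nucleophile should push the barrier up, and it would have to give up stabilization before the new bond pays back. The forecaster expected the transition state to sit somewhat further along the coordinate for that reason. On the other side of the board, the forecaster argued that the two cyano groups would be excellent charge sinks. It thought that the cyano group on C2 would take up the developing charge smoothly, and that this would lower the barrier and keep the transition state from becoming very late. The forecaster concluded that the weak nucleophile and the excellent acceptor would balance each other. The forecaster guessed a height for the barrier from that balance. It judged that the stabilized nucleophile would leave C5-C1 stretched at the transition state. The forecaster concluded that the transition state should be central.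

Now we turn to the calculation and start with the geometry. It locates the saddle point, with a single imaginary frequency of 380i cm-1. The optimised structure has C5-C1 at 2.02 Å at the transition state. The forecast of 2.15 Å for C5-C1 proved 0.13 Å too long, which counts as a hit. Next on the board goes C5-C1 at 1.55 Å at the product end of the path.

For the next question we fix one definition: by bond order is meant the Wiberg bond order in the IAO basis, by charge the IAO charge, at B3LYP-D3(BJ)/ma-def2-SVP (with p functions on hydrogen). The saddle point shows a C5-C1 bond order of 0.50 at the transition state, beside a C1-C2 bond order of 1.31 and a C3-C5 bond order of 1.09. C5-C1 has made 50% of its change in bond order. On the look of the transition state, the blind forecast that the transition state would be central holds: the transition state is central.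

We add the charges as two pairs. For the carbanion carbon we note -0.68 e on C5 at the reactant end of the path and -0.49 e on C5 at the transition state. For the alkene carbon that receives the new bond we note -0.11 e on C1 at the reactant end of the path and -0.10 e on C1 at the transition state.

Now the energies, with one convention for all of them: unless the sentence names something else, read every energy as electronic energy with zero-point energy at M06-2X/def2-TZVP on geometries from B3LYP-D3(BJ)/ma-def2-SVP (with p functions on hydrogen) in a conductor-like polarizable continuum model of dimethyl sulfoxide and every barrier as measured from the complex of the two partners; the geometries were optimised in that medium too. The step as a whole comes with a reaction energy of -2.5 kcal/mol in electronic energy with zero-point energy between the minima at the two ends of the path at M06-2X/def2-TZVP//B3LYP-D3(BJ)/ma-def2-SVP (with p functions on hydrogen) in a conductor-like polarizable continuum model of dimethyl sulfoxide.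

What does the distortion of each partner come to? The electronic distortion energy of partner B at B3LYP-D3(BJ)/ma-def2-SVP (with p functions on hydrogen) in a conductor-like polarizable continuum model of dimethyl sulfoxide, 13.1 kcal/mol, is larger than that of partner A, 5.0 kcal/mol. Against this we write an electronic interaction energy of -17.7 kcal/mol between the two distorted partners at the transition state at B3LYP-D3(BJ)/ma-def2-SVP (with p functions on hydrogen) in a conductor-like polarizable continuum model of dimethyl sulfoxide.

One height is left for the board: the step has a barrier that comes to 8.2 kcal/mol in electronic energy with zero-point energy above the complex of the two partners at M06-2X/def2-TZVP//B3LYP-D3(BJ)/ma-def2-SVP (with p functions on hydrogen) in a conductor-like polarizable continuum model of dimethyl sulfoxide. The blind forecast of 12.0 kcal/mol for the barrier in electronic energy with zero-point energy above the complex of the two partners at M06-2X/def2-TZVP//B3LYP-D3(BJ)/ma-def2-SVP (with p functions on hydrogen) in a conductor-like polarizable continuum model of dimethyl sulfoxide proved 3.8 kcal/mol too high.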